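The structures lay open to the forecaster, along with the bonds that change, the level, the medium and what was asked. Hidden from it was every number of the calculation.

As drawn, from left to right, this step is a 1,3-dipolar cycloaddition of an azide to an alkene.

Partner A is `N#Cc1cccc([N:7]=[N+:3]=[N-:4])c1`, which bears N3, N4 and N7, and partner B is `[CH2:2]=[C:9](C)[N+](=O)[O-]`, which bears C2 and C9. What do the drawings show? N7 carries the aryl ring with its cyano group, N3 stands in the middle of the azide, and N4 is its free end. C9 carries a methyl group and the nitro group, and C2 is the methylene end. Two bonds must form, N7-C9 and N4-C2, and a ring of five atoms closes. C9-C2 drops to a single bond, and N7-N3 drops to a single bond.

What might the transition state look like, judged from these structures alone? The forecaster reasoned that the nitro group would strongly withdraw electron density from the double bond. It expected the main interaction to be the azide's filled orbital donating into the empty orbital of the alkene. The forecaster reasoned that this empty orbital would be largest on C2 and, mistakenly, that the filled orbital would be largest on N4 (in an azide it is largest on the substituted nitrogen, here N7). From this the forecaster inferred that N4-C2 would be the more advanced bond at the transition state. It expected N7-C9 to be noticeably longer, since a C9 bearing both a methyl and the nitro group would approach N7 only reluctantly.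

How high should the barrier be? The cyano group should make the azide a somewhat poorer donor and should raise the barrier. The forecaster judged that the nitro group would more than compensate, and it guessed a value for the barrier on that balance.

Where on the path should the saddle point lie? The forecaster pictured both bonds as still long and the ring as still open, and it concluded that the transition state would be early.

What kind of saddle point does the calculation reach? The optimised structure has a single imaginary frequency of 405i cm-1, and the path runs in one stage. N7-C9 makes up 31% of the stretching of the two forming bonds in the imaginary mode, and N4-C2 makes up 69% of the stretching of the two forming bonds in the imaginary mode.

How long are the forming bonds there? On the side of the methylene end, the computed geometry has an N4-C2 distance of 1.99 Å at the transition state. The forecast of 2.10 Å for N4-C2 came out 0.11 Å too long, which counts as a hit. On the side of the carbon with the nitro group, the same structure has an N7-C9 distance of 2.19 Å. The forecast of 2.50 Å for N7-C9 came out 0.31 Å too long. The finished ring then has an N7-C9 distance of 1.45 Å at the product end of the path and an N4-C2 distance of 1.47 Å.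

How far has the bonding come at this point? For this question, the charges are IAO charges and the bond orders are of Wiberg's kind, in the IAO basis, at B3LYP-D3(BJ)/def2-SVP. The new links stand at N7-C9 with a bond order of 0.29 at the transition state and N4-C2 with a bond order of 0.45. The bonds of the two partners stand at N7-N3 with a bond order of 1.39, C9-C2 with a bond order of 1.45 and N3-N4 with a bond order of 2.07. N7-C9 has covered 29% of the way to its product bond order, and N4-C2 has covered 45% of the way to its product bond order. On average the two forming bonds stand at 37% of their change in bond order, and the pair shows a synchronicity of 0.79 at the transition state. As to the place of the saddle point on the path, the blind forecast that the transition state would be early holds: the saddle point is early.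

What happens to the charges on the four ring atoms that take part in the new links? The azide's aryl-bearing end starts with N7 with a charge of -0.25 e at the reactant end of the path, and the saddle point has N7 with a charge of -0.18 e at the transition state. Its free end starts with N4 with a charge of -0.14 e at the reactant end of the path, and the saddle point has N4 with a charge of -0.12 e at the transition state. On the alkene, the methylene end starts with C2 with a charge of -0.26 e at the reactant end of the path, and the saddle point has C2 with a charge of -0.27 e at the transition state. Its partner carbon starts with C9 with a charge of 0.06 e at the reactant end of the path, and the saddle point has C9 with a charge of 0.08 e at the transition state.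

What remains is the energy, and energies are given in electronic energy at ωB97M-V/def2-TZVP//B3LYP-D3(BJ)/def2-SVP in the gas phase, unless something else is named, and a barrier is counted from the separated molecules. What does it cost to bring the two molecules into the shape of the saddle point? The electronic distortion energy of partner A at B3LYP-D3(BJ)/def2-SVP in the gas phase, 23.3 kcal/mol, is larger than that of partner B, 9.1 kcal/mol. Against this cost stands an electronic interaction energy of -21.3 kcal/mol between the two distorted partners at the transition state at B3LYP-D3(BJ)/def2-SVP in the gas phase. The step as a whole comes with a reaction energy of -29.6 kcal/mol in electronic energy between the separate, relaxed molecules of the two sides at ωB97M-V/def2-TZVP//B3LYP-D3(BJ)/def2-SVP in the gas phase.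

And the height of the climb? With the saddle point and the minima on both sides kept as optimised at B3LYP-D3(BJ)/def2-SVP, the barrier in electronic energy above the separated molecules in the gas phase comes to 11.0 kcal/mol at B3LYP-D3(BJ)/def2-SVP, 10.6 kcal/mol at PBE0-D3(BJ)/def2-SVP, 14.5 kcal/mol at PBE0-D3(BJ)/def2-TZVP, 15.2 kcal/mol at ωB97X-D/def2-SVP and 17.9 kcal/mol at ωB97M-V/def2-TZVP. The blind forecast of 17.0 kcal/mol for the barrier in electronic energy above the separated molecules at ωB97M-V/def2-TZVP//B3LYP-D3(BJ)/def2-SVP in the gas phase came out 0.9 kcal/mol too low, which counts as a hit.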